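I start with what the forecaster could see: the structures, the bonds that change, the level and the medium. What it could not see was any number of the calculation. I take up the same position and read the drawing. Here is the reaction: `CCC[C:9](=[O:8])[N:4](C)[SiH3:5]>>CCC/[C:9]([O:8][SiH3:5])=[N:4]\C`.

As drawn, from left to right, this step is a 1,3-shift of a silyl group from nitrogen to oxygen.

I go through the left side atom by atom. N4 carries three groups: a methyl group, the silyl group on Si5, and the carbonyl carbon C9. C9 carries O8 through a double bond, and it also carries a propyl chain. Now the right side. Si5 is bonded to O8. N4 keeps its methyl group and is double-bonded to C9. So Si5-O8 forms and Si5-N4 breaks. N4-C9 rises to a double bond. C9-O8 drops to a single bond. The propyl chain and the methyl group stay as drawn, and silicon keeps its three hydrogens. I commit to that reading.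

Next I follow the forecaster. The forecaster pictured silicon bound partially to both N4 and O8 in a cyclic transition state. It reasoned that a lone pair on O8 would attack silicon while the bond to N4 stretched. The forecaster judged the amide form to be the more stable of the two. It concluded that the step would be endergonic. It expected a late transition state for that reason. The forecaster expected the silicon-oxygen bond to be fairly well formed there. It expected the silicon-nitrogen distance to be stretched beyond its equilibrium value. It expected the forming silicon-oxygen distance to sit slightly above that of the final single bond. The forecaster argued that the cyclic arrangement and the loss of amide conjugation would set the barrier.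

Now I open the calculation. The path runs in one stage. The transition state has a single imaginary frequency of 276i cm-1. What moves in that mode? Of the stretching of the two forming and breaking bonds in the imaginary mode, Si5-O8 makes up 54%.

I take the breaking bond next. The optimised structures have Si5-N4 at 1.79 Å at the reactant end of the path and Si5-N4 at 2.02 Å at the transition state. The forecast of 2.10 Å for Si5-N4 is 0.08 Å longer than the calculated value and counts as a hit.

Now the oxygen side. The computed geometries have Si5-O8 at 1.71 Å at the product end of the path and Si5-O8 at 1.93 Å at the transition state. The forecast of 1.95 Å for Si5-O8 is 0.02 Å longer than the calculated value and counts as a hit.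

Distances are settled, so I move on to the electrons. The bond orders are of Wiberg's kind, in the IAO basis and the charges are IAO charges, at B3LYP-D3(BJ)/def2-SVP. I read a bond order of 0.46 for Si5-O8 at the transition state and a bond order of 0.47 for Si5-N4. Between those two partners stands the carbon C9, and its two bonds show a bond order of 1.55 for N4-C9 and a bond order of 1.28 for C9-O8. How far has each changing bond come? Si5-O8 has made 59% of its change in bond order, and Si5-N4 has made 46% of its change in bond order. The two forming and breaking bonds have made 53% of their change in bond order on average, and the calculation adds a synchronicity of 0.88 at the transition state. Turning to the position along the path, the blind forecast that the transition state would be late does not hold: this is a central transition state.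

Charges come next, each atom beside its own starting value. For silicon I read 0.75 e on Si5 at the reactant end of the path and 0.78 e on Si5 at the transition state. For nitrogen I read -0.43 e on N4 at the reactant end of the path and -0.35 e on N4 at the transition state. For oxygen I read -0.49 e on O8 at the reactant end of the path and -0.54 e on O8 at the transition state.

The energies are what remain. The level is ωB97M-V/def2-TZVP//B3LYP-D3(BJ)/def2-SVP in the gas phase and the energies are given in free energy (harmonic, 1 M), unless something else is named; a barrier is counted from the minimum at the reactant end of the path. The two ends of the step are separated by a reaction energy of 3.4 kcal/mol in free energy (harmonic, 1 M) between the minima at the two ends of the path at ωB97M-V/def2-TZVP//B3LYP-D3(BJ)/def2-SVP in the gas phase.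

Does a continuum model move the climb? Going from the gas phase to the SMD (solvation model based on density) continuum model of acetonitrile at B3LYP-D3(BJ)/def2-SVP, in electronic energy, moves the barrier, counted from the reactant at its lowest located minimum, by 0.6 kcal/mol, which counts as about the same. Going from the gas phase to the SMD (solvation model based on density) continuum model of toluene at B3LYP-D3(BJ)/def2-SVP, in electronic energy, moves the barrier, counted from the reactant at its lowest located minimum, by 0.3 kcal/mol, which counts as about the same.

Now I go to the height of the barrier itself, level by level. The barrier in free energy (harmonic, 1 M) above the minimum at the reactant end of the path in the gas phase, always with the saddle point and the minima on both sides as optimised at B3LYP-D3(BJ)/def2-SVP, comes to 12.9 kcal/mol at B3LYP-D3(BJ)/def2-SVP, 10.7 kcal/mol at B3LYP/6-31G(d), 11.7 kcal/mol at M06-2X/def2-TZVP, 11.2 kcal/mol at PBE0-D3(BJ)/def2-SVP and 10.4 kcal/mol at ωB97M-V/def2-TZVP. The blind forecast of 24.0 kcal/mol for the barrier in free energy (harmonic, 1 M) above the minimum at the reactant end of the path at ωB97M-V/def2-TZVP//B3LYP-D3(BJ)/def2-SVP in the gas phase lies 13.6 kcal/mol over the calculated value.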